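`CO/[CH:3]=[CH:9]/[CH:4]=[CH2:8].C=C[CH:5]=[O:6]`

I start with the bonds. C8-C5 has to form, and C3-O6 has to form. C5-O6 drops to a single bond. C8-C4 and C9-C3 drop to single bonds too, and C4-C9 rises to a double bond. Nothing breaks outright. The whole change is `CO/[CH:3]=[CH:9]/[CH:4]=[CH2:8].C=C[CH:5]=[O:6]>>C=C[C@H:5]1[CH2:8][CH:4]=[CH:9][C@H:3](OC)[O:6]1`. The diene `[CH2:8]=[CH:4]/[CH:9]=[CH:3]/OC` takes up `C=C[CH:5]=[O:6]` at its two ends, C3 and C8, and a ring of six atoms closes, with O6 in it.

Now the one change. I keep the partner fixed and swap the group on C3. The methoxy member carries a methoxy group there. The methyl member carries a methyl group, as in `[CH2:8]=[CH:4]/[CH:9]=[CH:3]/C`. C3 gains a bond, C3-O6. The group sits directly on a reacting atom. C8 stands at the other end of the diene.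

What does this one swap do to the barrier? Which new bond does it touch? Does anything reach C8-C5? I leave those open and go for the energy. What follows is electronic energy at ωB97M-V/def2-TZVP on geometries from B3LYP-D3(BJ)/def2-SVP in the gas phase wherever nothing else is named, with each barrier counted from the separated molecules. The members are compared by their exo transition states, and the endo ones are left out. Going from the methyl member to the methoxy member lowers the barrier in electronic energy above the separated molecules at ωB97M-V/def2-TZVP//B3LYP-D3(BJ)/def2-SVP in the gas phase by 3.0 kcal/mol, from 25.1 kcal/mol to 22.1 kcal/mol. I put a second pair of barriers beside these. The barrier in electronic energy above the separated molecules at B3LYP-D3(BJ)/def2-SVP in the gas phase for the methoxy member, 18.1 kcal/mol, is lower than that for the methyl member, 20.5 kcal/mol.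

Now I look inside each transition state. Charges are IAO charges and bond orders are Wiberg bond orders in the IAO basis, at B3LYP-D3(BJ)/def2-SVP. The group stands on C3. I take C3-O6 now. In the optimised structures, C3-O6 at the transition state of the methoxy member, 2.05 Å, is longer than that bond at the transition state of the methyl member, 1.99 Å. Then I move to the other end of the diene, to C8-C5. The calculation finds that C8-C5 at the transition state of the methyl member, 2.07 Å, is longer than that bond at the transition state of the methoxy member, 2.01 Å. Within the methoxy member, which of the two new bonds has come further? C8-C5 is further along than C3-O6 at the transition state of the methoxy member. And where on the path do these saddle points stand? The transition state is central in both members.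

Where does the step end? In the calculation, the reaction energy in electronic energy between the separate, relaxed molecules of the two sides at ωB97M-V/def2-TZVP//B3LYP-D3(BJ)/def2-SVP in the gas phase for the methoxy member, -28.2 kcal/mol, is lower than that for the methyl member, -24.4 kcal/mol.

Back at the transition states, I want the charges. C3 bears the group. What sits on it? The charge on C3 at the transition state of the methyl member, 0.04 e, is more negative than that at the transition state of the methoxy member, 0.21 e. What about C8 and C5, the atoms of the other new bond? The two members are about the same in the charge on C8 and the charge on C5, all at the transition state. I move on to O6, the atom that bonds to C3. What charge does it carry? The charge on O6 at the transition state of the methyl member, -0.46 e, is more positive than that at the transition state of the methoxy member, -0.50 e.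

Does the charge on O6 go along with the barrier in this pair?

In this pair the lower barrier in electronic energy above the separated molecules at ωB97M-V/def2-TZVP//B3LYP-D3(BJ)/def2-SVP in the gas phase goes with the more negative charge on O6 at the transition state.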